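What is the barrier of the step `FC(F)(F)[C:2](=[NH:3])[O:4][CH2:9]/[CH:7]=[CH:1]/c1ccccc1Cl>>FC(F)(F)[C:2]([NH:3][C@H:1](c1ccccc1Cl)[CH:7]=[CH2:9])=[O:4]`, and from which starting point and at which level is it counted?

As drawn, C2 carries the trifluoromethyl group and is joined to both N3 and O4. O4 is joined to the methylene carbon C9, C7 links C9 to C1, and C1 carries the chlorophenyl ring. N3-C1 forms and O4-C9 breaks. In the same step, C2-O4 and C9-C7 each rise to a double bond, while N3-C2 and C7-C1 each drop to a single bond. At the saddle point, N3, C2, O4, C9, C7 and C1 form a ring of six atoms, a chair.

The step drawn here, read from left to right, is a [3,3]-sigmatropic rearrangement of an allylic imidate to an amide (the Overman type).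

The forecaster reasoned that the carbon-oxygen bond would have to stretch substantially before the new nitrogen-carbon bond was well formed. It expected the trifluoromethyl group to make C2 electron-poor and to stabilise negative charge developing at the oxygen end. It thought the alkene would lose its conjugation with the aryl ring on the way to the saddle point, and it judged that this would work against that help. The forecaster argued that a carbon-oxygen double bond with a carbon-nitrogen single bond should be much more stable than the opposite pairing. It reasoned that the amide should also be stabilised more strongly than the imidate. It expected part of that gain to be offset by the alkene leaving conjugation with the ring and by an internal alkene giving way to a terminal vinyl group.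

Here the level is ωB97M-V/def2-TZVP//B3LYP-D3(BJ)/def2-SVP in the gas phase, energies are told in electronic energy and a barrier is measured from the reactant at its lowest located minimum, save where something else is named. The calculation finds a barrier that comes to 35.7 kcal/mol above the reactant at its lowest located minimum, in electronic energy at ωB97M-V/def2-TZVP//B3LYP-D3(BJ)/def2-SVP in the gas phase. On the height of this saddle point, the blind forecast of 27.0 kcal/mol for the barrier in electronic energy above the reactant at its lowest located minimum at ωB97M-V/def2-TZVP//B3LYP-D3(BJ)/def2-SVP in the gas phase came out 8.7 kcal/mol too low.

The count can start elsewhere too. Starting from the minimum at the reactant end of the path yields a barrier that comes to 26.9 kcal/mol above the minimum at the reactant end of the path, in electronic energy at ωB97M-V/def2-TZVP//B3LYP-D3(BJ)/def2-SVP in the gas phase.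

The level is the next thing to vary. On the geometries optimised at B3LYP-D3(BJ)/def2-SVP, the saddle point's and those of the minima on both sides, the barrier in electronic energy above the reactant at its lowest located minimum in the gas phase comes to 29.3 kcal/mol at B3LYP-D3(BJ)/def2-SVP, 28.7 kcal/mol at B3LYP-D3(BJ)/6-31G(d), 28.9 kcal/mol at B3LYP-D3(BJ)/def2-TZVP, 34.9 kcal/mol at ωB97X-D/6-311+G(d,p) and 35.7 kcal/mol at ωB97M-V/def2-TZVP. Against the geometry's own level, going from B3LYP-D3(BJ)/def2-SVP to B3LYP-D3(BJ)/6-31G(d)//B3LYP-D3(BJ)/def2-SVP, in electronic energy in the gas phase, moves the barrier, counted from the reactant at its lowest located minimum, by 0.6 kcal/mol: the two values count as about the same. Next to it, going from B3LYP-D3(BJ)/def2-SVP to B3LYP-D3(BJ)/def2-TZVP//B3LYP-D3(BJ)/def2-SVP, in electronic energy in the gas phase, moves the barrier, counted from the reactant at its lowest located minimum, by 0.4 kcal/mol: the two values count as about the same. A change of functional comes next: going from B3LYP-D3(BJ)/def2-SVP to ωB97X-D/6-311+G(d,p)//B3LYP-D3(BJ)/def2-SVP, in electronic energy in the gas phase, raises the barrier, counted from the reactant at its lowest located minimum, by 5.6 kcal/mol.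

What remains is where the step leads. The step has a reaction energy that comes to -14.3 kcal/mol between the reactant and the product, each at its lowest located minimum, in electronic energy at ωB97M-V/def2-TZVP//B3LYP-D3(BJ)/def2-SVP in the gas phase. The blind forecast of -15.0 kcal/mol for the reaction energy in electronic energy between the reactant and the product, each at its lowest located minimum at ωB97M-V/def2-TZVP//B3LYP-D3(BJ)/def2-SVP in the gas phase came out 0.7 kcal/mol too low, which counts as a hit. The path shows a reaction energy that comes to -21.8 kcal/mol between the minima at the two ends of the path, in electronic energy at ωB97M-V/def2-TZVP//B3LYP-D3(BJ)/def2-SVP in the gas phase. The same path also shows a reaction energy that comes to -22.6 kcal/mol between the minima at the two ends of the path, in electronic energy at B3LYP-D3(BJ)/def2-SVP in the gas phase.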